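`CO[c:7]1[cH:9][cH:5]o[cH:3]1.CC(=O)/[CH:8]=[CH:1]/Cl`

Both reactions share one partner, `CC(=O)/[CH:8]=[CH:1]/Cl`, in which C8 carries the acetyl group and C1 carries the chlorine. Both also share the furan ring, and its reacting carbons are the same two: C3 and C5, each bonded to the ring oxygen. Two bonds form, C5-C8 and C3-C1, and the reacting atoms make a ring of six atoms. C7-C3, C5-C9 and C8-C1 drop to single bonds, and C9-C7 rises to a double bond.

What differs is one group on C7: a methoxy group in `CO[c:7]1[cH:9][cH:5]o[cH:3]1`, a bromo group in `Br[c:7]1[cH:9][cH:5]o[cH:3]1`. C7 gains no new bond to the partner, yet it is a reacting atom, and it stands directly next to C3, which does gain one. C5 lies beyond C9. A sceptic has to ask three things. What does this one exchange do to the barrier? Does it touch C3-C1, the new bond beside the group, or C5-C8, the one across the ring? And where does each reaction end?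

A barrier needs a stated yardstick. Unless something else is named, an energy here is an electronic energy at ωB97M-V/def2-TZVP on geometries from B3LYP-D3(BJ)/def2-SVP in the gas phase, and a barrier is counted from the separated molecules. Each member's transition state is the exo one; the endo paths are not compared here. In the calculation, going from the methoxy member to the bromo member raises the barrier in electronic energy above the separated molecules at ωB97M-V/def2-TZVP//B3LYP-D3(BJ)/def2-SVP in the gas phase by 4.0 kcal/mol, from 16.2 kcal/mol to 20.2 kcal/mol.

An energy gap still leaves the structures open. To look at them, one more definition is needed: bond orders are Wiberg bond orders in the IAO basis, at B3LYP-D3(BJ)/def2-SVP. The group stands on C7, the neighbour of C3. The bond to inspect next is C3-C1, and with it the progress of both new bonds. Is there any difference between the members in that distance, or in the share of bond-order change that each new bond has made? The two members are about the same in the C3-C1 distance, the share of its change in bond order that C5-C8 has made and the share of its change in bond order that C3-C1 has made, all at the transition state.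

C5-C8 remains to be checked as a length. The methoxy member has a C5-C8 distance of 2.38 Å at the transition state of the methoxy member, and the bromo member has a C5-C8 distance of 2.35 Å at the transition state of the bromo member. Within each member, which of the two new bonds has come further? At the transition state of the methoxy member, C3-C1 is further along than C5-C8, and C3-C1 is further along than C5-C8 at the transition state of the bromo member. Where on the path do the two saddle points stand? The transition state is central in both members.

Then the end of the step. Both products hold the oxygen bridge between C3 and C5, with the group still on C7. How much energy separates them from their starting molecules? The reaction energy in electronic energy between the separate, relaxed molecules of the two sides at ωB97M-V/def2-TZVP//B3LYP-D3(BJ)/def2-SVP in the gas phase for the bromo member, -15.0 kcal/mol, is higher than that for the methoxy member, -19.6 kcal/mol.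

One last check is a second energy method for the same two saddle points: the barrier in electronic energy above the separated molecules at B3LYP-D3(BJ)/def2-SVP in the gas phase for the methoxy member, 11.9 kcal/mol, is lower than that for the bromo member, 16.0 kcal/mol.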